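`CC(=O)[C:2]#[N+:1][N-:9]C.Fc1ccc([C:7]#[CH:8])cc1`

Five atoms, C2, N1, N9, C8 and C7, make up the ring in which the bonds of this case change, and the reaction as drawn is `CC(=O)[C:2]#[N+:1][N-:9]C.Fc1ccc([C:7]#[CH:8])cc1>>CC(=O)[c:2]1[n:1][n:9](C)[cH:8][c:7]1-c1ccc(F)cc1`. The step drawn here, read from left to right, is a 1,3-dipolar cycloaddition of a nitrile imine to an alkyne.

The left-hand side holds two species. In `C[N-:9][N+:1]#[C:2]C(C)=O`, C2 carries the acetyl group and is joined to N1, N1 is joined to N9, and N9 bears the methyl group; the formal charges are positive on N1 and negative on N9. In `[CH:8]#[C:7]c1ccc(F)cc1`, C7 carries the fluorophenyl group and C8 is the terminal carbon, with its hydrogen. In the drawing of these two species, C2-N1 and C7-C8 are triple bonds. Two bonds form, C2-C7 and N9-C8, so the chain of C2, N1 and N9 and the pair of C7 and C8 close into a ring. The right-hand side is `CC(=O)[c:2]1[n:1][n:9](C)[cH:8][c:7]1-c1ccc(F)cc1`, where C2 with the acetyl group is bonded to C7 with the fluorophenyl group, N9 keeps the methyl group, and N1 still stands between C2 and N9.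

The discussion now turns from the drawing to the computed path. For all that comes from here on, unless something else is named, an energy here is an electronic energy at B3LYP-D3(BJ)/def2-SVP in the gas phase, and a barrier is counted from the complex of the two partners. Throughout this discussion, the bond orders are of Wiberg's kind, in the IAO basis. The path has a single stage.

Along the computed path, the pairs to watch are C2 with C7 and N9 with C8, and at 3% of the stretch of the path in which the bonds change the electronic energy at B3LYP-D3(BJ)/def2-SVP in the gas phase is 11.7 kcal/mol above the complex of the two partners, with C2-C7 at 2.58 Å (bond order 0.07), N9-C8 at 2.56 Å (0.08).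

Where does the transition state lie on this path? The transition state comes at 23% of the stretch of the path in which the bonds change.

How high is the climb to it? The calculation arrives at a barrier of 14.5 kcal/mol in electronic energy above the complex of the two partners at B3LYP-D3(BJ)/def2-SVP in the gas phase. Beside it stands a barrier of 15.6 kcal/mol in electronic energy above the complex of the two partners at ωB97M-V/def2-TZVP//B3LYP-D3(BJ)/def2-SVP in the gas phase.

How far have the two forming bonds come at the transition state, as judged by bond order? The two forming bonds have made 17% of their change in bond order at the transition state, on average: by that measure (under 40% early, over 60% late) it is early; where it lies on the way, in per cent of the stretch, is another measure.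

The bonds to read once again are C2-C7 and N9-C8, and at 52% of the stretch of the path in which the bonds change the electronic energy at B3LYP-D3(BJ)/def2-SVP in the gas phase is 1.7 kcal/mol below the complex of the two partners, with C2-C7 at 1.90 Å (bond order 0.69), N9-C8 at 2.09 Å (0.59). At 52% of that stretch the path is not yet at its end: the energy there lies 101.2 kcal/mol above the minimum at the product end of the path. The step as drawn has a -102.9 kcal/mol reaction energy in electronic energy between the minima at the two ends of the path at B3LYP-D3(BJ)/def2-SVP in the gas phase.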